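`CC/[CH:1]=[N+:8](/C)[O-:2].CS(=O)(=O)/[CH:5]=[CH:7]/C`

The case under discussion is best opened with the substituents, which can be read directly off the drawing. In the nitrone, C1 carries an ethyl group and one hydrogen, N8 carries a methyl group and the formal positive charge, and O2 carries the formal negative charge. In the alkene, C5 carries the methylsulfonyl group and one hydrogen, while C7 carries a methyl group and one hydrogen. The reaction as drawn is `CC/[CH:1]=[N+:8](/C)[O-:2].CS(=O)(=O)/[CH:5]=[CH:7]/C>>CC[C@@H:1]1[N:8](C)[O:2][C@@H:5](S(C)(=O)=O)[C@@H:7]1C`.

The step drawn here, read from left to right, is a 1,3-dipolar cycloaddition of a nitrone to an alkene.

Two bonds form, C1-C7 and O2-C5. C1-N8 drops to a single bond, and C7-C5 likewise drops to a single bond. N8-O2 is drawn single on both sides. The product as drawn holds a five-membered ring. In that ring, N8 stands between C1 and O2, and C5 stands between O2 and C7. The ethyl group remains on C1, the methylsulfonyl group on C5 and the methyl group on C7, and each of these three carbons is drawn with a defined configuration. The nitrone supplies C1, N8 and O2 to the ring, and the alkene supplies C5 and C7. At the transition state these five reacting atoms form a ring, and its shape is endo, with the methylsulfonyl group as the reference group.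

For the discussion of the path, the level is B3LYP-D3(BJ)/def2-SVP in the gas phase, the energies are given in electronic energy and a barrier is counted from the complex of the two partners, unless something else is named. In the same way, the bond orders are of Wiberg's kind, in the IAO basis. The atoms to watch are C1 and C7 in one pair, and O2 and C5 in the other. 23% of the way along the stretch of the path in which the bonds change, the electronic energy at B3LYP-D3(BJ)/def2-SVP in the gas phase lies 11.7 kcal/mol above the complex of the two partners; C1-C7 measures 2.50 Å (bond order 0.13), O2-C5 measures 2.42 Å (0.11).

Where does the transition state lie? The transition state comes at 52% of the stretch of the path in which the bonds change.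

How high is the barrier? The calculation gives an 18.0 kcal/mol barrier at B3LYP-D3(BJ)/def2-SVP in the gas phase, in electronic energy, above the complex of the two partners. Beside it stands a 21.8 kcal/mol barrier at ωB97M-V/def2-TZVP//B3LYP-D3(BJ)/def2-SVP in the gas phase, in electronic energy, above the complex of the two partners.

How far have the two forming bonds come at the transition state? The two forming bonds have made 41% of their change in bond order at the transition state, on average: by that measure (under 40% early, over 60% late) it is central; where it lies on the way, in per cent of the stretch, is another measure.

In the calculation, along the path the bonds change in one stage. On the descent, the pairs C1 with C7 and O2 with C5 come under view again. 77% of the way along the stretch of the path in which the bonds change, the electronic energy at B3LYP-D3(BJ)/def2-SVP in the gas phase lies 7.8 kcal/mol above the complex of the two partners; C1-C7 measures 1.74 Å (bond order 0.82), O2-C5 measures 1.88 Å (0.65).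

From the point at 77% of that stretch the energy has 28.0 kcal/mol yet to fall to the minimum at the product end of the path. The step as a whole has a -20.2 kcal/mol reaction energy at B3LYP-D3(BJ)/def2-SVP in the gas phase, in electronic energy, between the minima at the two ends of the path.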